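In the step `C[C:8](C)=[CH2:5].N=[C:3]=[CH:9][CH2:4]N>>[H]/N=[C:3](\[CH:9]=[CH:4]/N)[C:8](C)(C)[CH3:5]`, two bonds have to be made, C5-H4 and C8-C3, and one has to be broken, C4-H4. The hydrogen H4 starts on C4 of `N=[C:3]=[CH:9][CH2:4]N` and ends on C5, the methylene end of `[CH2:5]=[C:8](C)C`. C8, the carbon that bears two methyl groups, binds to C3, the central carbon of the cumulated chain of nitrogen and two carbons. Three further bonds change in the same step: C9-C4 rises to a double bond, while C3-C9 and C8-C5 each drop to a single bond. C5 ends as a methyl group, so C8 carries three methyl groups in `[H]/N=[C:3](\[CH:9]=[CH:4]/N)[C:8](C)(C)[CH3:5]`; C3 keeps its double bond to nitrogen, and the amino group stays on C4. At the saddle point the reacting atoms C5, H4, C4, C9, C3 and C8 form a ring of six atoms. This saddle point and the minima on both sides were optimised at B3LYP-D3(BJ)/def2-SVP in gas phase; every other level named here is a single point on those geometries. How high does the saddle point stand above the separated molecules, and how far does that number differ from one level to the next? Throughout, energies are given in electronic energy at B3LYP-D3(BJ)/def2-SVP in the gas phase, unless something else is named, and a barrier is counted from the separated molecules. The starting figure is a barrier of 30.4 kcal/mol in electronic energy above the separated molecules at B3LYP-D3(BJ)/def2-SVP in the gas phase. The first single point keeps the basis set of the optimisation, and the calculation gives a barrier of 39.2 kcal/mol in electronic energy above the separated molecules at B3LYP/def2-SVP//B3LYP-D3(BJ)/def2-SVP in the gas phase. Set against B3LYP-D3(BJ)/def2-SVP, B3LYP/def2-SVP//B3LYP-D3(BJ)/def2-SVP raises the barrier, counted from the separated molecules, by 8.7 kcal/mol, both in electronic energy in the gas phase. Two further levels share a second basis set. The first of them yields a barrier of 38.5 kcal/mol in electronic energy above the separated molecules at M06-2X/def2-TZVP//B3LYP-D3(BJ)/def2-SVP in the gas phase. Set against B3LYP-D3(BJ)/def2-SVP, M06-2X/def2-TZVP//B3LYP-D3(BJ)/def2-SVP raises the barrier, counted from the separated molecules, by 8.1 kcal/mol, both in electronic energy in the gas phase. The remaining level places the saddle point at a barrier of 39.5 kcal/mol in electronic energy above the separated molecules at ωB97M-V/def2-TZVP//B3LYP-D3(BJ)/def2-SVP in the gas phase. Set against B3LYP-D3(BJ)/def2-SVP, ωB97M-V/def2-TZVP//B3LYP-D3(BJ)/def2-SVP raises the barrier, counted from the separated molecules, by 9.1 kcal/mol, both in electronic energy in the gas phase.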